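`C[N:8]=[N+:5]=[N-:4].Clc1cccc([C:2]#[CH:7])c1`

Let us circle one spot on the board: the group on N8 of the azide. We try five groups there: methyl, methoxymethyl, vinyl, ethyl and allyl. Everything else stays put, and the partner in every case is `C#Cc1cccc(Cl)c1`, a terminal alkyne with a chlorine on its benzene ring.

Take the methyl member, with `CN=[N+]=[N-]` as the azide. Its reaction, drawn with labels, is `C[N:8]=[N+:5]=[N-:4].Clc1cccc([C:2]#[CH:7])c1>>C[n:8]1[n:5][n:4][cH:7][c:2]1-c1cccc(Cl)c1`. Reading the labels, N8 bonds to C2, the alkyne carbon that bears the benzene ring, and N4, the other end of the azide, bonds to C7, the alkyne carbon that bears hydrogen. Two bonds form, N8-C2 and N4-C7, and the drawing shows none breaking. N5 stays in the middle of the chain, and the product has a new ring of five atoms: N8, N5, N4, C7 and C2. Every member closes this ring, with its group on N8.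

What differs, then, sits directly on one of the atoms that take up a new bond. Here are the remaining azides: `COC[N:8]=[N+:5]=[N-:4]` for methoxymethyl, `CC[N:8]=[N+:5]=[N-:4]` for ethyl, `C=CC[N:8]=[N+:5]=[N-:4]` for allyl and `C=C[N:8]=[N+:5]=[N-:4]` for vinyl. Let us sort them as drawn. In methyl, ethyl, methoxymethyl and allyl, the atom on N8 is a carbon with single bonds only. Ethyl adds a carbon to it, methoxymethyl attaches an oxygen to it, and allyl has a double bond starting at the next carbon. In vinyl, the carbon on N8 is itself part of a double bond, and that group stands alone in its class.

Two questions are open. How high is the barrier in each member? And what else changes from member to member alongside it?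

We write one convention on the board: unless something else is named, barriers are counted from the separated molecules and given in electronic energy, in the gas phase, at ωB97M-V/def2-TZVP//B3LYP-D3(BJ)/def2-SVP. We set methyl beside methoxymethyl: the barrier in electronic energy above the separated molecules at ωB97M-V/def2-TZVP//B3LYP-D3(BJ)/def2-SVP in the gas phase for the methyl member, 18.7 kcal/mol, is higher than that for the methoxymethyl member, 17.6 kcal/mol. Next we pair the group with its double bond on N8 against a plain chain: the barrier in electronic energy above the separated molecules at ωB97M-V/def2-TZVP//B3LYP-D3(BJ)/def2-SVP in the gas phase for the ethyl member, 18.0 kcal/mol, is lower than that for the vinyl member, 19.8 kcal/mol. The allyl group, with its double bond one carbon out, comes in with a barrier for the allyl member of 18.9 kcal/mol in electronic energy above the separated molecules at ωB97M-V/def2-TZVP//B3LYP-D3(BJ)/def2-SVP in the gas phase. Across the five, the calculation shows a range of 2.2 kcal/mol between the lowest and the highest value of the barrier in electronic energy above the separated molecules at ωB97M-V/def2-TZVP//B3LYP-D3(BJ)/def2-SVP in the gas phase in the series.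

Which quantity goes with these barriers from member to member? We ask about one at a time, starting with the reaction energy. In rising order of the reaction energy in electronic energy between the separate, relaxed molecules of the two sides at ωB97M-V/def2-TZVP//B3LYP-D3(BJ)/def2-SVP in the gas phase: the allyl member, -75.1 kcal/mol, and the methoxymethyl member, -74.8 kcal/mol, and the ethyl member, -74.6 kcal/mol, and the methyl member, -74.5 kcal/mol, about the same; the vinyl member, -70.8 kcal/mol.

Now we turn to the transition state itself, and we note a second convention: charges are IAO charges and bond orders are Wiberg bond orders in the IAO basis, at B3LYP-D3(BJ)/def2-SVP. The transition state is early in all five members. Which of the two new bonds has come further in each member? Take methyl: N4-C7 at the transition state of the methyl member, 2.12 Å, is shorter than N8-C2, 2.24 Å, and N4-C7 and N8-C2 are about equally far along at the transition state of the methyl member. For methoxymethyl, N8-C2 at the transition state of the methoxymethyl member, 2.23 Å, is longer than N4-C7, 2.12 Å, and N4-C7 and N8-C2 are about equally far along at the transition state of the methoxymethyl member. With ethyl, N8-C2 at the transition state of the ethyl member, 2.22 Å, is longer than N4-C7, 2.13 Å, and at the transition state of the ethyl member, N4-C7 and N8-C2 are about equally far along. The two remaining groups carry a double bond: N4-C7 at the transition state of the vinyl member, 2.10 Å, is shorter than N8-C2, 2.26 Å, and N4-C7 at the transition state of the allyl member, 2.11 Å, is shorter than N8-C2, 2.25 Å.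

One further question: what charge sits on N8, the atom that carries the group? The calculation finds -0.23 e on N8 at the transition state of the methoxymethyl member, -0.21 e on N8 at the transition state of the ethyl member and -0.21 e on N8 at the transition state of the allyl member. Beside these stand -0.20 e on N8 at the transition state of the methyl member and -0.18 e on N8 at the transition state of the vinyl member.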